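Which groups sit at the reacting atoms? On the left of `C=N/[CH:4]=[C:2](/[OH:5])[C:9](N)=O>>[H]/[O+:5]=[C-:2]/[CH:4](N=C)[C:9](N)=O`, C2 bears the hydroxyl oxygen O5 and the amide carbon C9, and C4, joined to C2 by a double bond, bears one hydrogen and the nitrogen of a methylene imine group. This step is classed by the bonds that change in it: a carbon-carbon bond forms, a carbon-carbon bond breaks, a carbon-oxygen single bond becomes a double bond and a carbon-carbon double bond becomes a single bond; the other members are steps that start from one molecule, taken from a public data set and computed anew, that share this pattern. Membership goes by the changing bonds and by which of them share an atom, not by what else the molecule bears; the largest member has 10 non-hydrogen atoms.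

Which bonds change, and between which atoms? The amide carbon C9 changes its partner. The C9-C2 bond breaks and a new C9-C4 bond forms in the same step, so the amide group passes from one end of the drawn double bond to the other. The C2-C4 bond drops to a single bond, and the C2-O5 bond rises to a double bond.

What do the reacting atoms form at the saddle point? There C2, C4 and C9 form a three-membered ring, and O5 lies outside it.

What is new in the product? The new bond puts the amide group on C4, now a saturated carbon. C2 has two neighbours, C4 and O5, and is drawn with a formal negative charge, and O5, bearing its hydrogen, is drawn with a formal positive charge.

On geometries from B3LYP-D3(BJ)/def2-SVP throughout: electronic energies in the gas phase, with barriers from the minimum at the reactant end of the path.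

81.5 kcal/mol at B3LYP-D3(BJ)/def2-SVP, 76.0 kcal/mol at ωB97M-V/def2-TZVP: this step's barrier moves by -5.5 kcal/mol between the two. Among the 73 steps of its class computed alike the median move is -2.7 kcal/mol; between -4.4 kcal/mol and -0.3 kcal/mol lie eight of ten: this step lies under the lower end of that span. For a next step of this class computed alike: add the class's median to the barrier at B3LYP-D3(BJ)/def2-SVP and allow for 2.4 kcal/mol: in eight of ten or more of these steps the sum lay that near the barrier at ωB97M-V/def2-TZVP. With nothing added this step's barriers at B3LYP-D3(BJ)/def2-SVP and at ωB97M-V/def2-TZVP lie 5.5 kcal/mol apart; the sum with the median, 78.8 kcal/mol, is 2.8 kcal/mol off, outside the allowance. This step is one of the 73 steps counted.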